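`CCO/[C:5]([C:4](C)=[O:1])=[C:8](\C)[CH3:7]`

A: On the left, C4 carries a methyl group and the carbonyl oxygen O1. Its neighbour C5 carries the ethoxy group and a double bond to C8, and C8 carries two methyl groups, one of them labelled C7 with H7 on it.

B: And the reaction as drawn?

A: It is `CCO/[C:5]([C:4](C)=[O:1])=[C:8](\C)[CH3:7]>>CCO/[C:5](=[C:4](\C)[OH:1])[C:8](C)=[CH2:7]`. H7-C7 breaks and H7-O1 forms. C7-C8 and C5-C4 each rise to a double bond, while C8-C5 and C4-O1 each drop to a single bond. As drawn, from left to right, this step is a [1,5] sigmatropic shift of hydrogen from a methyl group, cis to the carbonyl group, to the oxygen of an enone or enal, giving a dienol.

B: What would one expect from those structures alone?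

A: The forecaster reasoned that a ketone carbonyl group would be traded for an enol hydroxyl group and a methylene end, so the step should be uphill. An uphill step should have a transition state past the midpoint, close to the product, and the forecaster concluded that it would be late.

B: And the bonds to H7?

A: The forecaster assumed one pericyclic event, so the two bonds should change in a single stage. The forecaster inferred from the late position that H7-C7 would change before H7-O1.

B: And the height?

A: The forecaster reasoned that H7 would have to bridge a wide gap while the framework twisted out of conjugation, and it judged the barrier on those grounds.

B: Then let us follow the path. Which conventions apply?

A: Here the level is B3LYP-D3(BJ)/def2-SVP in the gas phase, energies are told in electronic energy and a barrier is measured from the minimum at the reactant end of the path, save where something else is named. Bond orders are Wiberg bond orders in the IAO basis.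

B: Take H7-O1 and H7-C7 on the climb. Where do they stand?

A: 26% into the stretch of the path in which the bonds change, the electronic energy at B3LYP-D3(BJ)/def2-SVP in the gas phase stands at 18.4 kcal/mol above the minimum at the reactant end of the path; H7-O1 is 1.53 Å long (bond order 0.15), H7-C7 is 1.15 Å long (0.75).

B: Where does the transition state lie?

A: 44% of the stretch of the path in which the bonds change lies before the transition state. The blind forecast that the transition state would be late does not hold: early or late is judged here by the bond orders: on average the two forming and breaking bonds have come 55% of their way at the transition state (early under 40%, late over 60%), which makes it central; the place on the way, in per cent of the stretch, is a second measure.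

B: Do H7-C7 and H7-O1 change together or one after the other?

A: At the transition state, H7-C7 and H7-O1 are about equally far along. H7-C7 has made half of its change by 41% of the stretch of the path in which the bonds change, and H7-O1 has made half of its change by 43% of that stretch. On the sequence, the blind forecast that H7-C7 would change before H7-O1 along the path stays open: the calculation does not settle it.

B: And the shape of the path, as H7 moves from C7 to O1?

A: The forecast that the path would run in one stage holds: along the path the bonds change in one stage.

B: How high does the transition state stand?

A: The calculation gives a 31.3 kcal/mol barrier above the minimum at the reactant end of the path, in electronic energy at ωB97M-V/def2-TZVP//B3LYP-D3(BJ)/def2-SVP in the gas phase. The path's own profile has a 27.9 kcal/mol barrier above the minimum at the reactant end of the path, in electronic energy at B3LYP-D3(BJ)/def2-SVP in the gas phase. The blind forecast of 35.0 kcal/mol for the barrier in electronic energy above the minimum at the reactant end of the path at B3LYP-D3(BJ)/def2-SVP in the gas phase came out 7.1 kcal/mol too high.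

B: And H7-O1 and H7-C7 past the transition state?

A: 94% into the stretch of the path in which the bonds change, the electronic energy at B3LYP-D3(BJ)/def2-SVP in the gas phase stands at 17.6 kcal/mol above the minimum at the reactant end of the path; H7-O1 is 0.98 Å long (bond order 0.76), H7-C7 is 1.87 Å long (0.08). At 94% of that stretch the path is not yet at its end: the energy there lies 4.4 kcal/mol above the minimum at the product end of the path. The two ends differ by a reaction energy of 13.2 kcal/mol between the minima at the two ends of the path, in electronic energy at B3LYP-D3(BJ)/def2-SVP in the gas phase.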